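Student: How high is the barrier when the aminooxy group shifts and a three-membered ring closes in one step, and how close could somebody come who sees only the drawings?

Begin with what the forecaster could see. It had the drawn reactant `C=[C:8](C/[CH:3]=[CH:4]/O)[O:9]N`, the drawn product `C=[C:8]1C[CH:3]1[CH:4](O)[O:9]N`, the list of bonds that change, and the level and medium of the calculation. It had no energy, no length and no bond order.

The drawings themselves say this. In the reactant, O9 of the aminooxy group is bonded to C8, which also carries a terminal double bond. A methylene group joins C8 to C3. C3 is doubly bonded to C4, and C4 bears a hydroxyl group. In the product, C8, the methylene carbon and C3 make a three-membered ring, and C4 bears both the hydroxyl group and O9. Between the two pictures C8-C3 forms, C4-O9 forms, C8-O9 breaks, and C4-C3 drops to a single bond. The four reacting atoms C8, C3, C4 and O9 make a ring of four atoms at the transition state.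

From here the forecaster reasoned toward a barrier. It reasoned that the shifting oxygen could not use a roomy cyclic arrangement and would have to bridge C8 and C4 in a small ring. It thought that this tight geometry would cost energy, that the enol would give up its conjugation, and that the carbon-oxygen bond at C8 would have to come apart partly as ions. The forecaster judged the aminooxy oxygen a middling leaving group, and it thought that the hydroxyl group on C4 would help by steadying positive character there. From all this it expected a barrier above that of ordinary pericyclic shifts.

On the position, the forecaster argued that the small ring of the product would keep the reaction from releasing much energy, so it expected a central transition state. It expected C8-O9 to be stretched there and C4-O9 to be long and only partly made, with the breaking bond the shorter of the two.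

Now the geometry of the saddle point, where the calculation gives 1.71 Å for C8-C3 and 1.96 Å for C4-O9 and 1.83 Å for C8-O9 at the transition state. For the two bonds to oxygen, C4-O9 at the transition state, 1.96 Å, is longer than C8-O9, 1.83 Å.

How far has each bond changed? A word on terms: by bond order is meant the Wiberg bond order in the IAO basis, by charge the IAO charge, at B3LYP-D3(BJ)/def2-SVP on the data set's geometries. On the three bonds in turn: C8-C3 stands at 64% of its change in bond order at the transition state, C4-O9 stands at 41% of its change in bond order, and C8-O9 stands at 55% of its change in bond order. On the two forming bonds: at the transition state, C8-C3 is further along than C4-O9. As an average, the three forming and breaking bonds have made 53% of their change in bond order on average at the transition state. The former double bond shows a C4-C3 bond order of 1.23.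

Then the energies, and a convention for them: energies are given in electronic energy at B3LYP-D3/TZVP in the gas phase, unless something else is named, and a barrier is counted from the reactant as the data set optimised it on its own. The RGD1 data set gives the energies, at B3LYP-D3/TZVP; ours, on the set's geometries, are the bond orders and charges, at B3LYP-D3(BJ)/def2-SVP; the set assigned the saddle point to this reaction with a trained classifier, and it reports no path followed from it at a DFT level. For the forward step the calculation gives a 77.2 kcal/mol barrier in electronic energy at B3LYP-D3/TZVP in the gas phase (above the reactant as the data set optimised it on its own). Between the two sides it gives a 15.6 kcal/mol reaction energy in electronic energy at B3LYP-D3/TZVP in the gas phase (between the molecules of the two sides, each as the data set optimised it on its own). For the way back it gives a 61.7 kcal/mol reverse barrier in electronic energy at B3LYP-D3/TZVP in the gas phase (above the product as the data set optimised it on its own).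

That leaves the verdicts, item by item. On the barrier: the blind forecast of 50.0 kcal/mol for the barrier in electronic energy at B3LYP-D3/TZVP in the gas phase (above the reactant as the data set optimised it on its own) was 27.2 kcal/mol too low. On the position of the transition state: the blind forecast that the transition state would be central holds: the saddle point is central. On the forming bond to oxygen: the blind forecast of 2.05 Å for C4-O9 at the transition state was 0.09 Å too long, which counts as a hit. On the breaking bond: the forecast of 2.00 Å for C8-O9 was 0.17 Å too long.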